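`Fc1ccccc1[C:1]#[N+:5][CH2-:8].CC[C:7](C(F)(F)F)=[O:6]`

A fluorophenyl ring sits on C1, C8 is a methylene end bonded to N5, and C7 bears an ethyl group and a trifluoromethyl group beside its carbonyl oxygen O6, as the reaction drawn here sets out: `Fc1ccccc1[C:1]#[N+:5][CH2-:8].CC[C:7](C(F)(F)F)=[O:6]>>CC[C@:7]1(C(F)(F)F)[C:1](c2ccccc2F)=[N:5][CH2:8][O:6]1`. Partner A is `[CH2-:8][N+:5]#[C:1]c1ccccc1F`, which bears C1, N5 and C8, and partner B is `CC[C:7](=[O:6])C(F)(F)F`, which bears O6 and C7. The step drawn here, read from left to right, is a 1,3-dipolar cycloaddition of a nitrile ylide to a carbonyl group. Two bonds form: C1-C7 and C8-O6. C7-O6 drops to a single bond, and C1-N5 drops from a triple to a double bond. The product is drawn with a five-membered ring.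

How far has each new bond come at the transition state, and which of the two has come further? By bond order is meant the Wiberg bond order in the IAO basis, by charge the IAO charge, at B3LYP-D3(BJ)/def2-SVP. The optimised saddle point has 2.16 Å for C1-C7 and 2.35 Å for C8-O6 at the transition state. C1-C7 has covered 30% of the way to its product bond order, and C8-O6 has covered 15% of the way to its product bond order. At the transition state, C8-O6 is less advanced than C1-C7. For the bonds already present in the partners, the same structure has a bond order of 1.58 for C7-O6 at the transition state and a bond order of 1.61 for C8-N5. Where between the two ends of the path does this transition state lie? On average the two forming bonds stand at 22% of their change in bond order, and the transition state is early.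

Which partner gives electrons? Partner A has given up 0.31 e of charge at the transition state, and partner B has taken up 0.31 e of charge at the transition state. Among the frontier orbitals, the gap from the HOMO of partner B to the LUMO of partner A at B3LYP-D3(BJ)/def2-SVP, 6.1 eV, is larger than the gap from the HOMO of partner A to the LUMO of partner B at B3LYP-D3(BJ)/def2-SVP, 3.7 eV.

The energies come next, and here the level is ωB97M-V/def2-TZVP//B3LYP-D3(BJ)/def2-SVP in the gas phase, energies are told in free energy (harmonic, 1 M) and a barrier is measured from the separated molecules, save where something else is named. What does it cost, in electronic energy, to bend each partner into shape? In the calculation, the electronic distortion energy of partner A at B3LYP-D3(BJ)/def2-SVP in the gas phase, 8.9 kcal/mol, is smaller than that of partner B, 11.9 kcal/mol. Opposite these costs stands an electronic interaction energy of -28.3 kcal/mol between the two distorted partners at the transition state at B3LYP-D3(BJ)/def2-SVP in the gas phase. How high is the barrier, and where does the step end? The calculation gives an 8.8 kcal/mol barrier above the separated molecules, in free energy (harmonic, 1 M) at ωB97M-V/def2-TZVP//B3LYP-D3(BJ)/def2-SVP in the gas phase. For the whole step, the computed result is a reaction energy of -44.1 kcal/mol between the separate, relaxed molecules of the two sides, in free energy (harmonic, 1 M) at ωB97M-V/def2-TZVP//B3LYP-D3(BJ)/def2-SVP in the gas phase.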